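The diene `[CH2:3]=[CH:7]/[CH:6]=[CH:9]/Br` bears a bromine atom on C9, one end of its four-carbon chain, while the other end, C3, is an unsubstituted methylene carbon. In the alkene `[CH2:2]=[CH:1]C(=O)OC` the methyl ester group sits on C1, and C2 is a plain methylene end. Written with labels on the reacting atoms, the step is `Br/[CH:9]=[CH:6]/[CH:7]=[CH2:3].COC(=O)[CH:1]=[CH2:2]>>COC(=O)[C@H:1]1[CH2:3][CH:7]=[CH:6][C@@H:9](Br)[CH2:2]1`. Two bonds form: C3-C1 is a new bond that joins the free end of the diene to the ester-bearing carbon, and C9-C2 is a new bond that joins the bromine-bearing carbon to the methylene end of the alkene. In the same step C3-C7 drops to a single bond, C6-C9 drops to a single bond, C1-C2 drops to a single bond, and C7-C6 rises to a double bond. The product `COC(=O)[C@H:1]1[CH2:3][CH:7]=[CH:6][C@@H:9](Br)[CH2:2]1` is a cyclohexene in which the ring carbon that carries bromine and the ring carbon that carries the ester group are separated by the methylene carbon C2. At the saddle point the reacting atoms form a ring of six atoms, the diene is s-cis, and the approach is endo.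

How high is the barrier of this step, and how does its value depend on the level at which the energy is evaluated? The saddle point and the minima on both sides were optimised at a single level, and every other level enters as a single point on those structures. The convention comes before any energy: the level is B3LYP-D3(BJ)/def2-SVP in the gas phase and the energies are given in electronic energy, unless something else is named; a barrier is counted from the separated molecules. For the climb from the two reactants to the saddle point, on the geometries optimised at B3LYP-D3(BJ)/def2-SVP, the saddle point's and those of the minima on both sides, the barrier in electronic energy above the separated molecules in the gas phase comes to 10.7 kcal/mol at B3LYP-D3(BJ)/def2-SVP, 21.2 kcal/mol at B3LYP/def2-SVP and 16.3 kcal/mol at M06-2X/def2-TZVP.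

What does each level give for the energy of the whole step? At the level of the geometries the calculation gives a reaction energy of -47.8 kcal/mol in electronic energy between the separate, relaxed molecules of the two sides at B3LYP-D3(BJ)/def2-SVP in the gas phase. The single points on the same structures yield a reaction energy of -37.1 kcal/mol in electronic energy between the separate, relaxed molecules of the two sides at B3LYP/def2-SVP//B3LYP-D3(BJ)/def2-SVP in the gas phase. The remaining level returns a reaction energy of -45.4 kcal/mol in electronic energy between the separate, relaxed molecules of the two sides at M06-2X/def2-TZVP//B3LYP-D3(BJ)/def2-SVP in the gas phase.

The shifts in the barrier are taken against the level of the geometries. As for the dispersion term, at B3LYP-D3(BJ)/def2-SVP, in electronic energy, the D3(BJ) dispersion term lowers the barrier, counted from the separated molecules, by 10.5 kcal/mol. For the remaining level, set against B3LYP-D3(BJ)/def2-SVP, M06-2X/def2-TZVP//B3LYP-D3(BJ)/def2-SVP raises the barrier, counted from the separated molecules, by 5.7 kcal/mol, both in electronic energy in the gas phase.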